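In `[CH3:1][c:5]1[n:8][o:7][c:4](=O)[o:3]1` the methyl group C1 sits on the ring carbon C5, and C5 has two ring neighbours, N8 and O3. The five-membered ring runs on from N8 through O7 to the carbonyl carbon C4, and from C4 back to O3. N8 and O7 are thus directly bonded, and C4 carries the one oxygen outside the ring. The products as drawn are `[CH3:1][N:8]=[C:5]=[O:3]` and `O=[C:4]=[O:7]`. The isocyanate holds C1, N8, C5 and O3; carbon dioxide holds C4, O7 and the carbonyl oxygen.

Reading the two sides against each other fixes what has to happen in this one step. The ring opens at two places: N8-O7 breaks and C4-O3 breaks. The methyl group changes its anchor: C1-C5 breaks and C1-N8 forms. So three bonds break and one forms, while C5-O3 and O7-C4 each rise to a double bond.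

From these structures one would expect a methyl shift from carbon to nitrogen coupled to the loss of carbon dioxide. The forecaster reasoned that the shift would be the costly part of the step. A saturated carbon would have to bridge C5 and N8, and it should get little help from its own substituents. The forecaster argued that a methyl group would offer no lone pairs or pi system to support such a bridge. The height of the barrier should then be set by that shift. The forecaster expected the ring to have largely opened by the transition state, so the saddle point should lie late. The forecaster reasoned that C1-C5 would already be clearly lengthened there while the C1-N8 contact would still be forming, which should put C1-C5 ahead of C1-N8 along the path. The forecaster pictured two stages through a single saddle: cleavage and loss of carbon dioxide would come first, and the methyl shift would then complete the isocyanate.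

Two things deserve watching along the path: the gap between C1 and N8, and the three bonds that have to break. For the numbers that follow, energies are given in electronic energy at B3LYP-D3(BJ)/def2-SVP in the gas phase, unless something else is named, and a barrier is counted from the minimum at the reactant end of the path; the bond orders are of Wiberg's kind, in the IAO basis. At 2% of the stretch of the path in which the bonds change the electronic energy at B3LYP-D3(BJ)/def2-SVP in the gas phase is 8.0 kcal/mol above the minimum at the reactant end of the path, with C1-N8 at 2.41 Å (bond order 0.01), C1-C5 at 1.50 Å (1.02), N8-O7 at 1.46 Å (0.94), C4-O3 at 1.57 Å (0.78).

Where does the transition state lie? The transition state comes at 43% of the stretch of the path in which the bonds change. The climb to that saddle point comes out as a barrier in electronic energy above the minimum at the reactant end of the path at B3LYP-D3(BJ)/def2-SVP in the gas phase that comes to 40.4 kcal/mol. Beside it the calculation places a barrier in electronic energy above the minimum at the reactant end of the path at ωB97M-V/def2-TZVP//B3LYP-D3(BJ)/def2-SVP in the gas phase that comes to 43.2 kcal/mol. For the height, the blind forecast of 36.0 kcal/mol for the barrier in electronic energy above the minimum at the reactant end of the path at B3LYP-D3(BJ)/def2-SVP in the gas phase lies 4.4 kcal/mol under the calculated value. The blind forecast that the transition state would be late does not hold: judged by how far the bond changes have come, the transition state is central.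

The descent from the saddle point comes next. The contact between C1 and N8 and the bond C1-C5 are the ones to look at there. At 50% of the stretch of the path in which the bonds change the electronic energy at B3LYP-D3(BJ)/def2-SVP in the gas phase is 39.3 kcal/mol above the minimum at the reactant end of the path, with C1-N8 at 2.12 Å (bond order 0.24), C1-C5 at 1.59 Å (0.75), N8-O7 at 2.04 Å (0.21), C4-O3 at 2.34 Å (0.09).

Do the bonds change together or one after the other? For the two ring bonds, C4-O3 reaches half of its change at 18% of the stretch of the path in which the bonds change, and N8-O7 reaches half of its change at 35% of that stretch. At the methyl group, C1-C5 reaches half of its change at 64% of that stretch, and C1-N8 reaches half of its change at 67% of that stretch. Along the path C1-N8 lags behind N8-O7, and along the path C4-O3 changes before C1-C5. Concerning the two bonds of the methyl group, the blind forecast that C1-C5 would change before C1-N8 along the path stays open: the calculation does not settle it. The forecast that the path would run in two stages does not hold: along the path the bonds change in one stage.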